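Start with what is drawn on and next to the reacting atoms of this step: `C/[CH:8]=[C:2](/N)[C:5](=O)[O:9]O>>C[CH:8]([O:9]O)[C:2](N)=[C:5]=O`. In this step, as in every member of its class, a carbon-oxygen bond forms, a carbon-oxygen bond breaks, a carbon-carbon single bond becomes a double bond and a carbon-carbon double bond becomes a single bond; the members are steps that start from one molecule, all from two public data sets and recomputed here. Of a structure only the changing bonds, and which of them have an atom in common, decide on membership; 10 non-hydrogen atoms is the largest member's size. Now read the reactant with me. C8 and C2 are the two carbons of an alkene. What sits on C8? A methyl group and one hydrogen. And on C2? An amino group and the carbonyl carbon C5. What does C5 carry, then? Its carbonyl oxygen and O9, and O9 bears a hydroxyl group through an oxygen-oxygen bond: you are looking at a peroxy acid group attached directly to the alkene. Which bonds change? O9 parts from the carbonyl carbon, as C5-O9 breaks, and it is joined to the other alkene carbon, as the new bond C8-O9 forms. In the same step C2-C8 drops to a single bond and C5-C2 rises to a double bond. At the saddle point C8, C2, C5 and O9 make up a ring of four atoms. And what is new in the product? It is a ketene, `C[CH:8]([O:9]O)[C:2](N)=[C:5]=O`: C5 now bears double bonds to C2 and to its oxygen, and C8 now bears a hydroperoxy group through O9. Geometries from B3LYP-D3(BJ)/def2-SVP; on them electronic energies in the gas phase, barriers from the minimum at the reactant end of the path. The barrier of this step: 59.9 kcal/mol at B3LYP/def2-SVP; 60.1 kcal/mol at B3LYP-D3(BJ)/def2-SVP; the move, +0.2 kcal/mol. The 302 steps of its class computed alike show -0.4 kcal/mol in the median for that change, eight of ten between -1.1 kcal/mol and +0.2 kcal/mol: this step lies at the upper edge of that span. In the median the class hardly moves, by -0.4 kcal/mol: what matters is the allowance; take the barrier at B3LYP/def2-SVP of a next step computed alike and add the median of its class; the barrier at B3LYP-D3(BJ)/def2-SVP should lie within 0.7 kcal/mol of that: eight of ten or more of the counted steps lay inside. With nothing added this step's barriers at B3LYP/def2-SVP and at B3LYP-D3(BJ)/def2-SVP lie 0.2 kcal/mol apart; adding the median gives 59.5 kcal/mol and leaves 0.6 kcal/mol: within the allowance; on this step the median added makes the miss larger, not smaller. This step belongs to the 302 steps counted.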